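`C1CC1[C:7]#[N+:1][CH2-:2].CCC[C:9]#[N:4]`

Let's start with what the two boards share. Both reactions use the same partner, `C1CC1[C:7]#[N+:1][CH2-:2]`, where C7 carries the cyclopropyl ring and is triply bonded to N1, N1 bears the formal positive charge, and C2 is a methylene end with the formal negative charge. Both reactions also bring in a cyano group, C9 triply bonded to N4. In each, two bonds form, C7-C9 and C2-N4, and these close a ring through C9, N4, C2, N1 and C7. We draw the propyl case as `C1CC1[C:7]#[N+:1][CH2-:2].CCC[C:9]#[N:4]>>CCC[C:9]1=[N:4][CH2:2][N:1]=[C:7]1C1CC1`.

Now the one change. The group on C9 is propyl in `CCC[C:9]#[N:4]` and 3,5-difluorophenyl in `[N:4]#[C:9]c1cc(F)cc(F)c1`. So the varied group stands directly on a reacting atom, and C9 is one end of the new C7-C9 bond. In the ring, C9-N4 and C7-N1 are both drawn double. That leaves us with some open questions. How high is the barrier in each member? How far has each new bond come at the saddle point? What charge sits on N4? Where does each step end?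

We need one convention for the energies: unless something else is named, barriers are counted from the separated molecules and given in electronic energy, in the gas phase, at ωB97M-V/def2-TZVP//B3LYP-D3(BJ)/def2-SVP. In the calculation, from the 3,5-difluorophenyl member to the propyl member the barrier in electronic energy above the separated molecules at ωB97M-V/def2-TZVP//B3LYP-D3(BJ)/def2-SVP in the gas phase goes up by 3.3 kcal/mol, from 6.4 kcal/mol to 9.7 kcal/mol.

Let's look at the two saddle points, and for those we also fix our terms: charges are IAO charges and bond orders are Wiberg bond orders in the IAO basis, at B3LYP-D3(BJ)/def2-SVP. As for their place on the path, the transition state is early in both members. We begin at the varied atom, with C7-C9, and then move to the other end of the ring, with C2-N4. Across the two optimised structures, the two members are about the same in the share of its change in bond order that C7-C9 has made, the share of its change in bond order that C2-N4 has made, the charge on C7, the charge on C2 and the charge on C9, all at the transition state.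

That leaves N4, the atom bonded to C9 in the cyano group. At this atom the calculation finds that the charge on N4 at the transition state of the propyl member, -0.33 e, is more negative than that at the transition state of the 3,5-difluorophenyl member, -0.30 e.

Where does each step end? Both members arrive at their closed ring, and as computed, the reaction energy in electronic energy between the separate, relaxed molecules of the two sides at ωB97M-V/def2-TZVP//B3LYP-D3(BJ)/def2-SVP in the gas phase for the 3,5-difluorophenyl member, -66.2 kcal/mol, is lower than that for the propyl member, -63.1 kcal/mol.

We close with the two barriers on the geometry's own footing: the barrier in electronic energy above the separated molecules at B3LYP-D3(BJ)/def2-SVP in the gas phase for the 3,5-difluorophenyl member, 4.0 kcal/mol, is lower than that for the propyl member, 7.1 kcal/mol.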